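The one bond that has to break in `C[C@:1]1(c2cccnc2)[CH:8]=[CH:5][C:6]1=O>>C/[C:1](c1cccnc1)=[CH:8]/[CH:5]=[C:6]=O` is C6-C1, and the atoms of every other bond that changes are already joined in the reactant. The step drawn here, read from left to right, is an electrocyclic ring opening of a cyclobutenone to a vinylketene. The reactant has a four-membered ring of C1, C8, C5 and C6. C6 is the carbonyl carbon of that ring and bears the oxygen; C5 and C8 each bear one hydrogen and are joined by the ring's double bond. C1 is a stereocentre: besides its ring bonds to C8 and C6, it carries a methyl group and a pyridine ring, attached through a ring carbon one atom removed from the nitrogen. In the product the four carbons form an open chain. C8-C1 rises to a double bond, C6-C5 rises to a double bond, and C5-C8 drops to a single bond. C6 now bears two double bonds, one to C5 and one to the oxygen, and on the new double bond at C1 the methyl group stands trans to C5. The two barriers are taken from the minimum at the reactant end of the path; one level serves throughout, B3LYP-D3(BJ)/def2-SVP in the gas phase, for geometries and harmonic frequencies too; in this class one molecule passes through the saddle point. Zero-point energy is what a molecule's vibrations keep at absolute zero; a barrier takes in its change from starting point to saddle point. This step's barrier goes from 24.2 kcal/mol in electronic energy to 22.3 kcal/mol with zero-point energy: by -1.9 kcal/mol. -1.6 kcal/mol is the median correction over 98 of the class's steps, and -1.8 kcal/mol to -1.4 kcal/mol holds four in five of them; the step told here lies under that range. Taking 1.6 kcal/mol off the electronic barrier of each of these steps gave the one with zero-point energy to within 0.2 kcal/mol in at least four cases in five: the margin to keep. Here: 22.6 kcal/mol with the median correction, 22.3 kcal/mol by the calculation: 0.3 kcal/mol apart, outside the margin.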